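Notes to self on the ethyl isocyanate plus carbon dioxide step. What the forecaster could see: the two drawn reactants, the drawn product, the bonds that change, and the method. What it could not see: any energy, length or bond order from the calculation.

The structures first. The reaction is `C[CH2:9][N:2]=[C:1]=O.O=[C:8]=[O:5]>>C[CH:9]1[C:1](=O)[N:2]1[C:8](=O)[OH:5]`, and partner A is `C[CH2:9][N:2]=[C:1]=O`, which bears C1, N2, H9 and C9, and partner B is `O=[C:8]=[O:5]`, which bears O5 and C8. Read off the drawing: C9-H9 breaks, O5-H9 forms, N2-C8 forms, and C9-C1 forms. The product has a three-membered ring made of C9, C1 and N2, with a carbonyl group at C1 and a carboxylic acid group hanging on N2. The reacting atoms form a ring of six atoms at the saddle point.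

Now the forecast, retold briefly. The forecaster reasoned that cleaving the bond from carbon to hydrogen would be costly, mistaking it for an unactivated one when it is in fact α to the isocyanate nitrogen. It reasoned that the oxygen of carbon dioxide should be a poor base. The isocyanate nitrogen was thought to be a weak nucleophile, and the carbon of carbon dioxide was thought to be a reluctant electrophile. The forecaster judged that the small ring with a carbonyl inside it should put the product above the separated molecules. The methyl group on the reacting carbon was expected to help only slightly. From all this the forecaster concluded that the barrier should be very high. The forecaster inferred that a climb of this kind should give a late transition state. The hydrogen was expected to sit mostly on oxygen, with a distance somewhat beyond a finished bond. The new bond from nitrogen to carbon was expected to be stretched against its final single-bond value.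

On to the computed geometry. At the product end the reference value is O5-H9 measuring 0.97 Å at the product end of the path, and the optimised saddle point has O5-H9 measuring 1.02 Å at the transition state. The forecast of 1.22 Å for O5-H9 was 0.20 Å too long. The hydrogen has left its carbon, with C9-H9 measuring 1.10 Å at the reactant end of the path set against C9-H9 measuring 1.90 Å at the transition state. For the link between the two molecules, the saddle point shows N2-C8 measuring 1.48 Å, to be read against N2-C8 measuring 1.41 Å at the product end of the path. About this bond: the blind forecast of 1.62 Å for N2-C8 at the transition state was 0.14 Å too long, which counts as a hit. The ring closure stands at C9-C1 measuring 2.07 Å.

A convention for what comes next: the charges are IAO charges and the bond orders are of Wiberg's kind, in the IAO basis. Bond by bond, C9-H9 has covered 85% of the way to its product bond order at the transition state, and O5-H9 has covered 83% of the way to its product bond order. Likewise N2-C8 has covered 83% of the way to its product bond order, while C9-C1 has covered 42% of the way to its product bond order. As for the sequence, along the path C9-C1 lags behind C9-H9. Over the whole set, on average the four forming and breaking bonds stand at 73% of their change in bond order at the transition state. Regarding the position of the saddle point, the blind forecast that the transition state would be late holds: this is a late transition state.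

Energies need their convention too: unless something else is named, an energy here is an electronic energy at B3LYP-D3(BJ)/def2-SVP in the gas phase, and a barrier is counted from the separated molecules. Bending the fragments is the entry cost, and the electronic distortion energy of partner B at B3LYP-D3(BJ)/def2-SVP in the gas phase, 54.6 kcal/mol, is smaller than that of partner A, 104.8 kcal/mol. Against that stands an electronic interaction energy of -88.9 kcal/mol between the two distorted partners at the transition state at B3LYP-D3(BJ)/def2-SVP in the gas phase. The calculation arrives at a 70.6 kcal/mol barrier in electronic energy above the separated molecules at B3LYP-D3(BJ)/def2-SVP in the gas phase. On the height of the climb, the blind forecast of 68.0 kcal/mol for the barrier in electronic energy above the separated molecules at B3LYP-D3(BJ)/def2-SVP in the gas phase was 2.6 kcal/mol too low.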